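The forecaster saw the drawing of this step, with its structures and the bonds that change, and no number from the calculation. The step as drawn: `C/[CH:7]=[CH:9]/[CH:5]=[CH:1]/Cl.c1cncc(C[CH:8]=[O:6])c1>>C[C@H:7]1[CH:9]=[CH:5][C@@H:1](Cl)[O:6][C@@H:8]1Cc1cccnc1`.

The step drawn here, read from left to right, is a hetero-Diels-Alder reaction of a diene with a heterodienophile. Partner A is `C/[CH:7]=[CH:9]/[CH:5]=[CH:1]/Cl`, which bears C1, C5, C7 and C9, and partner B is `[O:6]=[CH:8]Cc1cccnc1`, which bears O6 and C8. In partner A, C1 carries the chlorine and C7 carries the methyl group. In partner B, C8 is the aldehyde carbon, O6 is its oxygen, and a methylene link ties C8 to the pyridine ring. Two bonds form, C7-C8 and C1-O6, and the product holds a six-membered ring with O6 in it. Along the old chain, C7-C9 drops to a single bond, C5-C1 drops to a single bond and C9-C5 rises to a double bond. C8-O6 drops to a single bond as well.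

From these structures alone, the forecaster reasoned that aldehyde carbonyls were reluctant partners for plain dienes without a catalyst. It reasoned that the polarized carbonyl should help somewhat, but it still expected that reluctance to set the barrier. The forecaster thought the chlorine on C1 was the important feature. It reasoned that the lone pair of the chlorine could stabilize positive charge developing at C1. The forecaster expected C7-C8 to form first on that account, with C1 somewhat cationic and O6 somewhat anionic until C1-O6 closed. At the transition state, C7-C8 should already be fairly advanced, while the C1-O6 distance should stretch well beyond it. The forecaster judged that the transition state as a whole would be neither especially early nor late in bond formation.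

Turning to the calculation, unless the sentence names something else, read every energy as electronic energy at ωB97M-V/def2-TZVP on geometries from B3LYP-D3(BJ)/def2-SVP in the gas phase and every barrier as measured from the separated molecules. This step's numbers are for its exo transition state. Orbital energies of the separate molecules come in first. Partner A has the HOMO of partner A at -6.2 eV at B3LYP-D3(BJ)/def2-SVP and the LUMO of partner A at -1.0 eV at B3LYP-D3(BJ)/def2-SVP. Partner B has the HOMO of partner B at -6.9 eV at B3LYP-D3(BJ)/def2-SVP and the LUMO of partner B at -1.0 eV at B3LYP-D3(BJ)/def2-SVP. Pairing the filled orbital of one with the empty orbital of the other gives two gaps, and the gap from the HOMO of partner B to the LUMO of partner A at B3LYP-D3(BJ)/def2-SVP, 5.9 eV, is larger than the gap from the HOMO of partner A to the LUMO of partner B at B3LYP-D3(BJ)/def2-SVP, 5.2 eV.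

Each molecule has to bend out of its relaxed shape to reach the transition state. The electronic distortion energy of partner A at B3LYP-D3(BJ)/def2-SVP in the gas phase, 28.1 kcal/mol, is larger than that of partner B, 16.6 kcal/mol. Once bent, the two partners meet with an electronic interaction energy of -26.5 kcal/mol between the two distorted partners at the transition state at B3LYP-D3(BJ)/def2-SVP in the gas phase. The 28.1 kcal/mol of electronic energy to distort partner A, the 16.6 kcal/mol of electronic energy to distort partner B and the electronic interaction energy of -26.5 kcal/mol between them add up to the barrier of 18.2 kcal/mol in electronic energy above the separated molecules at B3LYP-D3(BJ)/def2-SVP in the gas phase. The calculation's main figure for the climb is a barrier that comes to 23.8 kcal/mol above the separated molecules, in electronic energy at ωB97M-V/def2-TZVP//B3LYP-D3(BJ)/def2-SVP in the gas phase. The blind forecast of 27.0 kcal/mol for the barrier in electronic energy above the separated molecules at ωB97M-V/def2-TZVP//B3LYP-D3(BJ)/def2-SVP in the gas phase proved 3.2 kcal/mol too high. Beyond the transition state the path runs on to the product, with a reaction energy that comes to -32.6 kcal/mol between the separate, relaxed molecules of the two sides, in electronic energy at ωB97M-V/def2-TZVP//B3LYP-D3(BJ)/def2-SVP in the gas phase.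

Now the geometry. The carbon-carbon contact shows a C7-C8 distance of 2.04 Å at the transition state. The forecast of 2.05 Å for C7-C8 proved 0.01 Å too long, which counts as a hit. The carbon-oxygen contact shows a C1-O6 distance of 2.01 Å. The forecast of 2.45 Å for C1-O6 proved 0.44 Å too long. In the finished ring these bonds stand at a C7-C8 distance of 1.53 Å at the product end of the path and a C1-O6 distance of 1.37 Å.

How far have the bonds come at the transition state? Charges are IAO charges and bond orders are Wiberg bond orders in the IAO basis, at B3LYP-D3(BJ)/def2-SVP. The bond order of C7-C8 at the transition state, 0.49, is larger than that of C1-O6, 0.35. In the same structure, C7-C8 stands at 50% of its change in bond order at the transition state, and C1-O6 stands at 34% of its change in bond order. Along the old chain, the calculation has a bond order of 1.36 for C7-C9, a bond order of 1.46 for C9-C5 and a bond order of 1.40 for C5-C1. The carbonyl link shows a bond order of 1.41 for C8-O6. Electrons move across as well: partner A has given up 0.23 e of charge at the transition state, and partner B has taken up 0.23 e of charge at the transition state. For the step as a whole, the two forming bonds have made 42% of their change in bond order on average at the transition state, and the structure has a synchronicity of 0.81 at the transition state. The blind forecast that the transition state would be central holds: the saddle point is central.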